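`C/[C:6](=[CH:9]/[C:3](C(F)(F)F)=[O:7])[O:1][C:4](=O)c1cccc(C#N)c1>>C[C:6](/[CH:9]=[C:3](/C(F)(F)F)[O:7][C:4](=O)c1cccc(C#N)c1)=[O:1]`

`C/[C:6](=[CH:9]/[C:3](C(F)(F)F)=[O:7])[O:1][C:4](=O)c1ccccc1F>>C[C:6](/[CH:9]=[C:3](/C(F)(F)F)[O:7][C:4](=O)c1ccccc1F)=[O:1]`

As drawn, from left to right, either reaction is a 1,5-shift of an acyl group between the two oxygens of an enol ester of a 1,3-dicarbonyl compound.

The single change between the two structures is the aryl ring on C4: a 3-cyanophenyl ring in the 3-cyanophenyl member and a 2-fluorophenyl ring in the 2-fluorophenyl member. In the 3-cyanophenyl member, the cyano group stands meta to the ring carbon bonded to C4. In the 2-fluorophenyl member, the fluorine stands ortho to that ring carbon. C4 is the carbonyl carbon of the ester and the atom that gains one bond and loses another, which places the changed group directly on a reacting atom.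

The rest of the drawing is common to the 3-cyanophenyl member and the 2-fluorophenyl member. Each reactant is an enol ester in which O1 links C4 to C6. C6 carries a methyl group and is double-bonded to C9, and C9 carries one hydrogen and is joined to C3. C3 bears a trifluoromethyl group and is a ketone carbon, with O7 as its carbonyl oxygen.

In the reaction, O7-C4 forms and O1-C4 breaks. C6-O1 rises to a double bond and O7-C3 drops to a single bond. C3-C9 rises to a double bond and C9-C6 drops to a single bond. Each product is an enol ester whose acyl group stands on O7, bonded to the trifluoromethyl-bearing C3, while C6 and O1 form the carbonyl of a methyl ketone.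

Both media are asked on one set of geometries, optimised in the gas phase; no lower barrier is named where the two lie within 1.0 kcal/mol; the barriers are told in electronic energy, all of them at B3LYP-D3(BJ)/def2-SVP; for either member a barrier is the height above the reactant at its lowest located minimum.

In the gas phase, the 3-cyanophenyl member has a barrier of 15.8 kcal/mol and the 2-fluorophenyl member one of 13.8 kcal/mol, a gap of 2.0 kcal/mol with the 2-fluorophenyl member as the lower.

The 3-cyanophenyl member's barrier stands at 16.1 kcal/mol and the 2-fluorophenyl member's at 14.3 kcal/mol in a conductor-like polarizable continuum model of toluene; the 2-fluorophenyl member's is the lower by 1.8 kcal/mol.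

Between the gas phase and the conductor-like model of toluene the two barriers move by +0.3 kcal/mol (the 3-cyanophenyl member) and +0.5 kcal/mol (the 2-fluorophenyl member); the gap, the 2-fluorophenyl member's barrier less the 3-cyanophenyl member's, goes from -2.0 kcal/mol to -1.8 kcal/mol: a move of 0.2 kcal/mol.

With 311 pairs of 235 reactions of this class counted, the median size of a barrier's move is 0.3 kcal/mol, that of a gap's move 0.2 kcal/mol; 0.5 kcal/mol or less holds for eight of ten gaps; among the 175 pairs with a called gap in the gas phase the order is the same in the conductor-like model of toluene for 158, the other way round for none and too close to call for 17; this pair is one of those counted.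

For a further pair of this class, take the gap in the gas phase as the estimate of the gap in the conductor-like model of toluene, usually to within 0.5 kcal/mol; against a gap's 0.2 kcal/mol, a barrier's own median move is 0.3 kcal/mol: more, but not twice as much; how true the continuum model is lies outside these numbers.

Worked on this pair: a move of 0.2 kcal/mol, within the 0.5 kcal/mol that eight of ten keep; the 2-fluorophenyl member has the lower barrier in the gas phase and in the conductor-like model of toluene alike: the order holds.

How often such an estimate holds was counted on some computed cases of the class; for further cases it may hold less often.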